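The bonds to make and to change, by label, are read off `Br[C:4]#[N+:7][O-:5].CO/[CH:9]=[CH:3]\C>>CO[C@@H:9]1[C:4](Br)=[N:7][O:5][C@@H:3]1C`. As drawn, from left to right, this step is a 1,3-dipolar cycloaddition of a nitrile oxide to an alkene.

C4-C9 forms and O5-C3 forms, and these are the two new bonds of the step. Neither partner loses a bond outright. C4-N7 is drawn as a triple bond in the left-hand molecule and drops to a double bond in the product. C9-C3 is drawn as a double bond in the alkene and drops to a single bond in the product. O5-N7 is drawn single on both sides, and I give it no word of change here.

Now the partners, atom by atom. The nitrile oxide is a linear chain of bromine, C4, N7 and O5, with a formal plus on N7 and a formal minus on O5. The bromine sits on C4, and C4 carries nothing else beyond its bond to N7. The alkene has one hydrogen on each of its two carbons. C9 bears the methoxy group, and C3 bears the methyl group. As drawn, the methoxy and methyl groups stand on the same side of the double bond.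

The pairing of the ends matters for reading the product. C4 goes to the methoxy-bearing carbon C9, and O5 goes to the methyl-bearing carbon C3. At the saddle point the reacting atoms C4, N7, O5, C3 and C9 form a ring of five atoms.

The product is a neutral molecule with a five-membered ring, which runs C4, N7, O5, C3, C9 and back to C4. The formal charges of the nitrile oxide are gone in it. The bromine is still on C4, which is now the ring carbon double-bonded to N7. N7 carries no substituent. O5 is the ring oxygen, bonded to N7 and to C3. C3 keeps its methyl group and its hydrogen, and C9 keeps its methoxy group and its hydrogen. C9 and C3 are both drawn as stereocentres, and they sit next to each other in the ring.

Energies are electronic, at B3LYP-D3(BJ)/def2-SVP in the gas phase, counted from the complex of the two partners; how far a bond has come means the share made of its change in Wiberg bond order between the path's two ends. 13.1 kcal/mol up to the saddle point, -42.6 kcal/mol from end to end of the path. At the saddle point C4-C9 measures 2.36 Å (bond order 0.24) and O5-C3 measures 2.32 Å (bond order 0.21). At the saddle point the two forming bonds have come 24% of their way on the mean; its class, 1,461 steps computed alike, has a median of 26%, with eight of ten from 21% to 31%: this step lies inside that span. Up to a reaction energy of -34.6 kcal/mol, their median, these steps make up the more downhill half, with saddle points at a median of 24%; the other half at 29%: in this class the bonds have come less far at the saddle points of the more downhill steps; this step is of the more downhill half. Its class beside two others computed alike, in the order of their median reaction energies; each gives that median and the median of how far the bonds have come at the saddle points: this step's own class, 1,461 steps: -34.6 kcal/mol, 26%; 209 steps of the kind a four-electron ring opening of a 2H-oxete: -27.6 kcal/mol, 48%; 90 steps of the kind a retro-Diels-Alder loss of an alkyne from a 7-oxanorbornadiene to a furan: +11.2 kcal/mol, 60%. Eight of ten or more of the steps of this step's class keep within 5 points of its median; allow for as much on a next step of the class; less far the more downhill that next step is. For steps of this kind the more reliable ωB97M-V/def2-TZVP puts the reaction energy about 10 kcal/mol lower than B3LYP-D3(BJ)/def2-SVP does, which would make it about -53 kcal/mol for this step. ωB97M-V/def2-TZVP also gives this step a barrier of 17.6 kcal/mol, though it may overshoot there. At ωB97M-V/def2-TZVP the median reaction energy for this step's class would be about -45 kcal/mol in place of -34.6 kcal/mol.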